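For the step `CC(=O)OC[C@:5]1([F:6])[N:8]=[N:9]1>>CC(=O)OC[C:5][F:6].[N:8]#[N:9]`, which bonds change, how far has each come at the transition state, and how high is the barrier?

C5 carries F6 and a methylene group, and that methylene group bears the acetate ester group. The drawn reactant holds a three-membered ring. In it, C5 is joined to N8 and N9, and these two nitrogens share a double bond. The step drawn here, read from left to right, is a loss of dinitrogen from a diazirine to a carbene. Two bonds break, C5-N8 and C5-N9. N8-N9 becomes the triple bond of dinitrogen, and C5 keeps F6 and the methylene group as the carbene centre.

What becomes of the two ring bonds on the way to the saddle point? The optimised structure of the ring has C5-N8 measuring 1.44 Å at the reactant end of the path and C5-N9 measuring 1.44 Å. The path then passes through a structure with C5-N8 at 2.01 Å and C5-N9 at 1.74 Å at the transition state.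

How far has each bond travelled? Bond orders are Wiberg bond orders in the IAO basis and charges are IAO charges, at B3LYP-D3(BJ)/def2-SVP. The saddle point has a bond order of 0.52 for C5-N8 at the transition state and a bond order of 0.65 for C5-N9. In terms of progress, C5-N8 has made 46% of its change in bond order, and C5-N9 has made 33% of its change in bond order. On average the two breaking bonds stand at 40% of their change in bond order, and the transition state is early.

Where do the nitrogen pair and the bond to fluorine stand at this point? The same structure has a bond order of 2.39 for N8-N9 at the transition state and a bond order of 1.05 for C5-F6. Does the change run in one stage or in several? Along the path the bonds change in one stage.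

How high is the climb? The setting, unless another is named: electronic energy, M06-2X/def2-TZVP//B3LYP-D3(BJ)/def2-SVP, the gas phase, with a barrier measured from the minimum at the reactant end of the path. The calculation gives a 36.6 kcal/mol barrier at M06-2X/def2-TZVP//B3LYP-D3(BJ)/def2-SVP in the gas phase, in electronic energy, above the minimum at the reactant end of the path.

Where does the step end? Its balance comes out as a 6.9 kcal/mol reaction energy at M06-2X/def2-TZVP//B3LYP-D3(BJ)/def2-SVP in the gas phase, in electronic energy, between the minima at the two ends of the path.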